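When this molecule gives off nitrogen, which bonds change, and in what sequence?

Let us begin at the reactant end of the path, with every bond still as drawn on the left of this reaction: `O=[C:1]([N:7]=[N+:5]=[N-:6])[C:3]1(c2ccccc2Cl)CC1>>[N:6]#[N:5].O=[C:1]=[N:7][C:3]1(c2ccccc2Cl)CC1`. As drawn, from left to right, this step is a Curtius rearrangement.

Read the left side slowly. C1 is a carbonyl carbon: it carries the oxygen, the chain of three nitrogens through N7, and C3. In that chain N7 is bonded to N5, and N5 is bonded to the terminal N6. N5 bears a formal positive charge and N6 a formal negative one. The molecule also holds a three-membered carbon ring and a benzene ring with a chlorine on it. Both of these sit on C3, on the left side of the reaction and on the right.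

Now read the right side and compare. C3 is bonded to N7, so C3-N7 forms. C1 no longer carries C3, so C3-C1 breaks. N5 and N6 stand apart as a separate molecule, so N7-N5 breaks as well. That makes one bond that forms and two that break. C1-N7 rises to a double bond, and N5-N6 rises to a triple bond. Put simply, C3 moves from C1 to N7, and it takes both of its rings with it.

Two things stay open. Where on the path does the transition state lie? And does N7-N5 change together with the two bonds at C3, or one after the other?

Two conventions come in here. On energies, what follows is electronic energy at B3LYP-D3(BJ)/def2-SVP in the gas phase wherever nothing else is named, with each barrier counted from the minimum at the reactant end of the path. On bonds, the charges are IAO charges and the bond orders are of Wiberg's kind, in the IAO basis.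

Now look at the three bonds that form or break around N7 and C3, and read each distance beside its bond order: at 22% of the stretch of the path in which the bonds change the electronic energy at B3LYP-D3(BJ)/def2-SVP in the gas phase is 38.6 kcal/mol above the minimum at the reactant end of the path, with C3-N7 at 2.17 Å (bond order 0.16), C3-C1 at 1.59 Å (0.76), N7-N5 at 1.77 Å (0.51).

How high is the climb? The calculation gives a barrier of 38.6 kcal/mol in electronic energy above the minimum at the reactant end of the path at B3LYP-D3(BJ)/def2-SVP in the gas phase. Beside it stands a barrier of 31.0 kcal/mol in electronic energy above the minimum at the reactant end of the path at ωB97M-V/def2-TZVP//B3LYP-D3(BJ)/def2-SVP in the gas phase.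

Where, then, is the transition state? The transition state comes at 22% of the stretch of the path in which the bonds change. Judged by how far the bond changes have come, the transition state is early.

Now the sequence of the bonds. Along the path the bonds change in one stage. Take each bond on its own: N7-N5 is half changed at 16% of the stretch of the path in which the bonds change; C3-N7 is half changed at 47% of that stretch; C3-C1 is half changed at 42% of that stretch. Along the path C3-N7 lags behind N7-N5, and along the path C3-C1 lags behind N7-N5.

Now move along the path and keep the same three bonds in view. Which of C1 and N7 is holding C3 at this stretch, and is N5 still attached to N7? Then, at 76% of the stretch of the path in which the bonds change the electronic energy at B3LYP-D3(BJ)/def2-SVP in the gas phase is 14.7 kcal/mol below the minimum at the reactant end of the path, with C3-N7 at 1.55 Å (bond order 0.82), C3-C1 at 1.99 Å (0.11), N7-N5 at 2.58 Å (0.01).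

At 76% of that stretch the path is not yet at its end: the energy there lies 29.8 kcal/mol above the minimum at the product end of the path. The step as a whole has a reaction energy in electronic energy between the minima at the two ends of the path at B3LYP-D3(BJ)/def2-SVP in the gas phase that comes to -44.5 kcal/mol. On the same geometries the more reliable ωB97M-V/def2-TZVP gives this step a reaction energy of -52.1 kcal/mol.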